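Shown `CCC[CH2:1][OH:7].c1coc(C[CH:3]=[O:8])c1>>CCC[CH:1]=[O:7].c1coc(C[CH2:3][OH:8])c1`, the forecaster thought of one cyclic motion that would reduce the carbonyl and oxidise the alcohol.

A sceptic asks what the drawing alone can establish, and that comes to a fair amount. The step drawn here, read from left to right, is an uncatalysed transfer of two hydrogens from an alcohol to a carbonyl group. Partner A is `CCC[CH2:1][OH:7]`, which bears C1, H7, H1 and O7, and partner B is `[O:8]=[CH:3]Cc1ccco1`, which bears C3 and O8. C1 ends a straight chain of four carbons and is bonded to H1 and to O7, and O7 carries H7. C3 is the carbonyl carbon, joined by a double bond to O8 and by a single bond to a methylene group. That methylene group is attached to a furan, a ring of five atoms. Two bonds must break, H1-C1 and O7-H7, and two must form, H1-C3 and H7-O8. C1-O7 rises to a double bond and C3-O8 drops to a single bond. The drawing stops there: it gives neither the height of the saddle point nor the positions of the moving hydrogens.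

The forecaster reasoned that a hydrogen bridging two carbons would be poorly stabilised with no Lewis acid to polarise the carbonyl. The forecaster concluded that this poor stabilisation would fix the height of the barrier. It reasoned that one primary alcohol and one aldehyde would merely turn into another primary alcohol and aldehyde. The two sides should then lie close in energy, and the transition state should be central. H1 should sit roughly midway between C1 and C3. The forecaster expected O7-H7 to stretch only moderately.

Each of those claims needs a number of its own, and geometry is the place to begin. Take C3, the atom that receives H1. The optimised structure has H1-C3 measuring 1.33 Å at the transition state. The forecast of 1.40 Å for H1-C3 came out 0.07 Å too long, which counts as a hit.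

What of the hydroxyl group on the other partner? Its bond starts as O7-H7 measuring 0.97 Å at the reactant end of the path, and the saddle point has O7-H7 measuring 1.17 Å at the transition state. The forecast of 1.20 Å for O7-H7 came out 0.03 Å too long, which counts as a hit.

Two changing bonds remain unexamined. The same structure has H1-C1 measuring 1.36 Å and H7-O8 measuring 1.22 Å.

Lengths alone leave open how much bonding is left in each of these contacts, so a second measure is needed. The bond orders are of Wiberg's kind, in the IAO basis and the charges are IAO charges, at B3LYP-D3(BJ)/def2-SVP. For the migrating H1, the calculation has a bond order of 0.45 for H1-C1 at the transition state and a bond order of 0.48 for H1-C3. For H7, it has a bond order of 0.46 for O7-H7 and a bond order of 0.41 for H7-O8. The two carbon-oxygen bonds show a bond order of 1.31 for C1-O7 and a bond order of 1.32 for C3-O8.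

How far has each hydrogen travelled? H1-C1 has covered 52% of the way to its product bond order, and H1-C3 has covered 51% of the way to its product bond order. O7-H7 has covered 45% of the way to its product bond order, and H7-O8 has covered 46% of the way to its product bond order. The four forming and breaking bonds have made 49% of their change in bond order on average. The blind forecast that the transition state would be central holds: the saddle point is central.

Does the path hide a halt somewhere on the way? Along the path the bonds change in one stage, and along the path H1-C1 and O7-H7 change together.

Has charge moved between the molecules at this point, and in which direction? Partner A has given up 0.22 e of charge at the transition state, and partner B has taken up 0.22 e of charge at the transition state. The carbonyl carbon of partner B shows 0.28 e on C3 at the reactant end of the path and then 0.14 e on C3 at the transition state. The frontier orbitals offer a separate check on that direction. The gap from the HOMO of partner A to the LUMO of partner B at B3LYP-D3(BJ)/def2-SVP, 6.3 eV, is smaller than the gap from the HOMO of partner B to the LUMO of partner A at B3LYP-D3(BJ)/def2-SVP, 7.8 eV.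

That leaves the matter of cost, and energies need a stated convention. What follows is electronic energy at ωB97M-V/def2-TZVP on geometries from B3LYP-D3(BJ)/def2-SVP in the gas phase, with each barrier counted from the separated molecules, wherever nothing else is named. Bending both molecules into the shape of the saddle point has its price. The electronic distortion energy of partner A at B3LYP-D3(BJ)/def2-SVP in the gas phase, 45.6 kcal/mol, is larger than that of partner B, 16.7 kcal/mol. Against that stands an electronic interaction energy of -45.1 kcal/mol between the two distorted partners at the transition state at B3LYP-D3(BJ)/def2-SVP in the gas phase. The 45.6 kcal/mol of electronic energy to distort partner A, the 16.7 kcal/mol of electronic energy to distort partner B and the electronic interaction energy of -45.1 kcal/mol between them add up to the barrier of 17.2 kcal/mol in electronic energy above the separated molecules at B3LYP-D3(BJ)/def2-SVP in the gas phase.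

One figure is still owed, the height of the saddle point itself. The calculation arrives at a barrier that comes to 24.7 kcal/mol above the separated molecules, in electronic energy at ωB97M-V/def2-TZVP//B3LYP-D3(BJ)/def2-SVP in the gas phase. The blind forecast of 36.0 kcal/mol for the barrier in electronic energy above the separated molecules at ωB97M-V/def2-TZVP//B3LYP-D3(BJ)/def2-SVP in the gas phase came out 11.3 kcal/mol too high.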